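Read from `C[c:6]1[n:7][n:9][n:4](-c2cccc(C#N)c2)[n:5]1>>C[C:6]#[N+:5][N-:4]c1cccc(C#N)c1.[N:7]#[N:9]`, the bonds that have to be broken are C6-N7 and N4-N9, and the bonds that end up drawn as triple bonds are C6-N5 and N9-N7. The step drawn here, read from left to right, is a loss of dinitrogen from a 2,5-disubstituted tetrazole to a nitrile imine.

The reactant `C[c:6]1[n:7][n:9][n:4](-c2cccc(C#N)c2)[n:5]1` holds a five-membered ring of one carbon and four nitrogen atoms, running C6, N7, N9, N4, N5 and back to C6. Two substituents stand on this ring. C6 carries a methyl group. N4 carries a phenyl ring, and that phenyl ring holds a cyano group meta to the carbon bonded to N4. N5, N7 and N9 carry no substituent. N5 is the one atom between C6 and N4 on one side of the ring, and the pair N7 and N9 lies between them on the other side.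

Every pair of atoms that ends up joined by a triple bond is already a pair of neighbours in the ring, so the drawn reaction makes no connection between atoms that were apart. Breaking C6-N7 and N4-N9 takes the pair N7 and N9 out of the ring as the separate molecule `[N:7]#[N:9]`, with N9-N7 as its triple bond. The remaining open chain is `C[C:6]#[N+:5][N-:4]c1cccc(C#N)c1`: C6-N5 is a triple bond, N5 bears a formal positive charge, and N4 bears a formal negative charge. The methyl group remains on C6, and the phenyl ring with its cyano group remains on N4.

Gas phase, electronic energies, barriers from the minimum at the reactant end of the path; the geometries come from B3LYP-D3(BJ)/def2-SVP. At B3LYP-D3(BJ)/def2-SVP this step's barrier is 37.3 kcal/mol, at ωB97M-V/def2-TZVP 44.7 kcal/mol: a move by +7.4 kcal/mol. The 55 steps of its class computed alike show +7.6 kcal/mol in the median for that change, eight of ten between +7.3 kcal/mol and +7.9 kcal/mol: this step lies inside that span. What to allow for on a next step of this class computed alike: 0.3 kcal/mol around the barrier at B3LYP-D3(BJ)/def2-SVP with the class's median added, as in eight of ten or more of these steps. This step's own sum, 44.9 kcal/mol, misses its barrier at ωB97M-V/def2-TZVP by 0.2 kcal/mol: within the allowance; without the median added the miss is 7.4 kcal/mol; this step is one of the 55 steps counted.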